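`C/N=[CH:4]\[O:9][CH:5]=O`

C4-H5 has to be made, and C5-H5 and C4-O9 have to be broken, in `C/N=[CH:4]\[O:9][CH:5]=O>>CN=[CH2:4].O=[C:5]=[O:9]`. This step is classed by the bonds that change in it: a carbon-hydrogen bond forms, a carbon-hydrogen bond breaks, a carbon-oxygen bond breaks and a carbon-oxygen single bond becomes a double bond; the other members are steps that start from one molecule, taken from two public data sets and computed anew, that share this pattern. In the steps of one class the same bonds change and the same ones share an atom; the members have at most 9 non-hydrogen atoms.

What is the starting molecule? It is one open chain: a methyl group on a nitrogen, that nitrogen doubly bonded to C4, and C4 singly bonded to O9, which links it to C5. C4 carries one hydrogen besides the nitrogen and O9. C5 is a formyl carbon, bearing H5, a doubly bonded oxygen and O9.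

Between which atoms does H5 pass? It moves from C5 to C4, the two carbons that O9 links. At the saddle point the reacting atoms form a ring of four atoms: C4, O9, C5 and H5.

Where does O9 end up? It remains on C5, and O9-C5 rises to a double bond.

What comes out? Two molecules. One is an imine in which C4 now bears two hydrogens, the former H5 among them, and the nitrogen with its methyl group. The other is carbon dioxide, with C5 doubly bonded to O9 and to the former carbonyl oxygen.

Gas phase, electronic energies, barriers from the minimum at the reactant end of the path; the geometries come from B3LYP-D3(BJ)/def2-SVP. 61.0 kcal/mol at M06-2X/def2-TZVP, 58.8 kcal/mol at ωB97M-V/def2-TZVP: this step's barrier moves by -2.2 kcal/mol between the two. Over 64 steps of the class, computed alike, that change has a median of -2.3 kcal/mol; its middle eight tenths run from -2.9 kcal/mol to -1.5 kcal/mol: this step lies inside that span. What carries over to a next step computed alike is the barrier at M06-2X/def2-TZVP plus the class's median, with an allowance of 0.8 kcal/mol, as an estimate of the barrier at ωB97M-V/def2-TZVP: eight of ten or more of the counted steps lay inside. Two distances for this step: 2.2 kcal/mol between its barriers at M06-2X/def2-TZVP and at ωB97M-V/def2-TZVP as they stand, 0.1 kcal/mol once the median is added (58.7 kcal/mol): the latter is within the allowance. This step is one of the 64 steps counted.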